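How far along its path does the saddle point of this step lie, and where does that place the step among others of its class?

We start at the reactant end of the path, where every bond is still as drawn on the left of this reaction: `C[Si](C)(C)[C:5](=[CH2:3])/[CH:7]=[CH:8]\[CH3:1]>>C[Si](C)(C)/[C:5]([CH3:3])=[CH:7]/[CH:8]=[CH2:1]`. As drawn, from left to right, this step is a [1,5]-sigmatropic hydrogen shift.

The reactant, `[CH2:3]=[C:5](/[CH:7]=[CH:8]\[CH3:1])[Si](C)(C)C`, is a chain of five carbon atoms running C3, C5, C7, C8, C1. It has two double bonds, C5-C3 and C8-C7, joined through the single bond C7-C5. C1 is a methyl group, and H1 is one of its three hydrogens. C3 is a methylene end with two hydrogens of its own, and it is the atom that receives H1. C7 and C8 each carry one hydrogen. C5 carries the trimethylsilyl group, the one group on the chain beyond its hydrogens. That group therefore sits directly next to the receiving atom C3, while the giving atom C1 has C8 as its neighbour, and C8 bears a hydrogen. The C8-C7 double bond is drawn with C5 and C1 on the same side.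

Now the changes in the step. H1 moves from one end of the chain to the other: the H1-C1 bond breaks and the H1-C3 bond forms. These are the one bond broken and the one bond formed. Everything else is a change of bond order along the carbon chain. C1-C8 rises to a double bond and C7-C5 rises to a double bond, while C8-C7 drops to a single bond and C5-C3 drops to a single bond.

At the product end stands `[CH2:1]=[CH:8]/[CH:7]=[C:5](\[CH3:3])[Si](C)(C)C`, built from the same atoms. C3 is now a methyl group holding the former H1, and C1 is now a methylene end. The trimethylsilyl group stays on C5, which now bears that methyl group and is doubly bonded to C7. The C7-C5 double bond is drawn with the trimethylsilyl group and C8 on opposite sides.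

At B3LYP-D3(BJ)/def2-SVP in the gas phase: electronic energies, counted from the minimum at the reactant end of the path; a bond's progress is the share made of its change in Wiberg bond order between the path's two ends. The step has a barrier of 32.5 kcal/mol and a reaction energy of +0.3 kcal/mol. The saddle point has H1-C3 at 1.44 Å (bond order 0.46) and H1-C1 at 1.42 Å (bond order 0.47). At the saddle point the two forming and breaking bonds have come 50% of their way on the mean; its class, 508 steps computed alike, has a median of 49%, with eight of ten from 47% to 51%: this step lies at the upper edge of that span. These steps split at their median reaction energy, -3.4 kcal/mol: the half with the lower reaction energies has its saddle points at a median of 49%, the other half at 50%: in this class the two halves do not part clearly; this step is of the half with the higher reaction energies. Three classes computed alike, in the order of their median reaction energies, each with that median and with the median of how far the bonds have come at its saddle points: a 1,3-dipolar cycloaddition of an azomethine ylide to an alkyne, 123 steps: -67.2 kcal/mol, 21%; a hetero-Diels-Alder reaction of a heterodiene with an alkene, 165 steps: -29.0 kcal/mol, 35%; this step's class, 508 steps: -3.4 kcal/mol, 49%.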